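`O=c1o[cH:1][cH:6][cH:4][cH:8]1.c1coc([C:2]#[CH:7])c1>>O=C1O[C@H:1]2[CH:6]=[CH:4][C@@H:8]1[C:2](c1ccco1)=[CH:7]2`

`O=c1o[cH:1][cH:6][cH:4][cH:8]1.[CH:2]#[CH:7]>>O=C1O[C@H:1]2[CH:6]=[CH:4][C@@H:8]1[CH:2]=[CH:7]2`

One class holds both reactions shown: taken from left to right as drawn, either one is a Diels-Alder reaction of a 2-pyrone with an alkyne.

The left-hand side of both reactions holds the same pyrone, a six-membered ring of the ring oxygen, the carbonyl carbon and the four carbons C1, C6, C4 and C8. C1 is bonded to the ring oxygen and C8 to the carbonyl carbon. Beside the pyrone stands an alkyne with the triple bond C2-C7. The right-hand side of each reaction is one molecule, a bicycle in which C1 and C8 are the bridgehead atoms, linked by three bridges of two atoms each: the ring oxygen with the carbonyl carbon, C6 with C4, and C7 with C2. The 2-furyl member and the hydrogen member have the same two new bonds on the right-hand side, C8-C2 and C1-C7. C8-C4 drops to a single bond, C6-C1 drops to a single bond, C2-C7 drops from triple to double, and C4-C6 rises to a double bond. The one group that is changed sits on C2: the 2-furyl member carries a 2-furyl group there, the hydrogen member a hydrogen atom. On both sides this group stands on an atom whose bonds change, and on the right-hand side it is next to C8 and C7.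

Right-hand side less left-hand side, taken between the separate, relaxed molecules of the two sides: that is either member's reaction energy; the reaction energies compared are electronic ones, for the gas phase; the four numbers rest on the structures optimised at B3LYP-D3(BJ)/def2-SVP; a difference of 1.0 kcal/mol or less is too close to call; above that, the lower reaction energy is the more negative or less positive one. For the reaction energy at M06-2X/def2-TZVP the calculation returns -37.5 kcal/mol for the 2-furyl member and -35.6 kcal/mol for the hydrogen member; the difference comes to 1.9 kcal/mol, and the lower value belongs to the 2-furyl member. At ωB97M-V/def2-TZVP the 2-furyl member shows a reaction energy of -41.8 kcal/mol, the hydrogen member one of -39.2 kcal/mol: a difference of 2.6 kcal/mol, and the 2-furyl member lies lower. The hydrogen member's reaction energy less the 2-furyl member's equals the energy of an exchange on paper, in which the hydrogen member's reaction runs forwards and the 2-furyl member's backwards. On going from M06-2X/def2-TZVP to ωB97M-V/def2-TZVP the reaction energy of the 2-furyl member shifts by -4.3 kcal/mol, the one of the hydrogen member by -3.6 kcal/mol; the difference between the two changes by 0.7 kcal/mol, from +1.9 kcal/mol to +2.6 kcal/mol. The count for this class covers 533 pairs built from 315 reactions: by size, reaction energies shift by 4.8 kcal/mol in the median and differences change by 0.5 kcal/mol; eight in ten differences change by no more than 0.8 kcal/mol; of 421 pairs with a lower member at M06-2X/def2-TZVP, that member is still the lower at ωB97M-V/def2-TZVP in 389, the other one in none, and the call is too close in 32; that count includes this pair. For one more pair from the class, take the difference at ωB97M-V/def2-TZVP to be its value at M06-2X/def2-TZVP: within 0.8 kcal/mol of that value eight times out of ten; in 389 of the 421 ranked pairs the lower member stays the same; one reaction energy alone shifts by 4.8 kcal/mol in the median, at least double the 0.5 kcal/mol of a difference; agreement between the two settings is counted; the accuracy of either level is a separate matter. This pair: a change of 0.7 kcal/mol in the difference, within the 0.8 kcal/mol that covers eight pairs in ten; and the 2-furyl member keeps the lower reaction energy from M06-2X/def2-TZVP to ωB97M-V/def2-TZVP.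

How often such an estimate holds was counted on some computed cases of the class; for further cases it may hold less often.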